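Student: How high is the barrier for `C=C[N:1]=[N+:6]=[N-:9].CCOC[C:4]#[CH:8]>>C=C[n:1]1[n:6][n:9][cH:8][c:4]1COCC`, and what does its transition state look like?

Tutor: Let us start with what a forecaster could see before any calculation. It could see the two structures, the bonds that change, the level and the medium, and it could see none of the calculated numbers. The step drawn here, read from left to right, is a 1,3-dipolar cycloaddition of an azide to an alkyne. Partner A is `C=C[N:1]=[N+:6]=[N-:9]`, which bears N1, N6 and N9, and partner B is `[CH:8]#[C:4]COCC`, which bears C4 and C8. Look at the drawing first. N1, N6 and N9 make up the azide chain, with N6 in the middle and the vinyl group on N1. C4 and C8 are the two ends of the triple bond; C4 carries the ethoxymethyl group and C8 is the terminal carbon. N1-C4 and N9-C8 are the two bonds that form. The product as drawn holds a five-membered ring.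

Now follow the forecaster's reasoning, beginning with the barrier. The forecaster reasoned that the ethoxymethyl group would act as a plain alkyl substituent. It thought the alkyne would be neither activated nor deactivated. It reasoned that the vinyl group would do little to help the azide. The forecaster concluded that the barrier should be one with nothing to lower it.

The lengths came next. The two forming bonds were expected to be of comparable length, with some difference between them. The forecaster mistook N9 for the more nucleophilic end of the azide, which is in fact the substituted nitrogen, N1. It thought the vinyl and ethoxymethyl groups would stand in the way at N1-C4. It expected N9-C8 to be somewhat shorter than N1-C4, and it committed to one length for each.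

That leaves the look of the transition state. The forecaster expected the step to release energy as the new ring formed. It concluded that the transition state should be early.

Now we can turn to the calculation. The optimised saddle point has a single imaginary frequency of 398i cm-1, and along the path the bonds change in one stage. Unless something else is named, an energy here is an electronic energy at ωB97M-V/def2-TZVP on geometries from B3LYP-D3(BJ)/def2-SVP in the gas phase and a barrier is counted from the separated molecules.

How high is the climb? With the saddle point and the minima on both sides kept as optimised at B3LYP-D3(BJ)/def2-SVP, the barrier in electronic energy above the separated molecules in the gas phase comes to 10.0 kcal/mol at B3LYP-D3(BJ)/def2-SVP, 15.7 kcal/mol at B3LYP/6-31G(d), 19.8 kcal/mol at M06-2X/def2-TZVP, 19.3 kcal/mol at ωB97X-D/def2-TZVP and 17.4 kcal/mol at ωB97M-V/def2-TZVP. The blind forecast of 26.0 kcal/mol for the barrier in electronic energy above the separated molecules at ωB97M-V/def2-TZVP//B3LYP-D3(BJ)/def2-SVP in the gas phase proved 8.6 kcal/mol too high.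

For the whole step, the calculation arrives at a reaction energy that comes to -73.9 kcal/mol between the separate, relaxed molecules of the two sides, in electronic energy at ωB97M-V/def2-TZVP//B3LYP-D3(BJ)/def2-SVP in the gas phase.

Does the surrounding medium change the climb? Here are two cases. Going from the gas phase to the SMD (solvation model based on density) continuum model of acetonitrile at B3LYP-D3(BJ)/def2-SVP, in electronic energy, raises the barrier, counted from the separated molecules, by 1.3 kcal/mol. Going from the gas phase to the SMD (solvation model based on density) continuum model of toluene at B3LYP-D3(BJ)/def2-SVP, in electronic energy, moves the barrier, counted from the separated molecules, by 0.1 kcal/mol: the two values count as about the same.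

What does it cost to bring the partners into position? Each one has to bend away from its relaxed shape. The electronic distortion energy of partner B at B3LYP-D3(BJ)/def2-SVP in the gas phase, 7.7 kcal/mol, is smaller than that of partner A, 18.3 kcal/mol. In those shapes, the two partners meet with an electronic interaction energy of -16.1 kcal/mol between the two distorted partners at the transition state at B3LYP-D3(BJ)/def2-SVP in the gas phase. As for the frontier orbitals of the separated partners, the gap from the HOMO of partner B to the LUMO of partner A at B3LYP-D3(BJ)/def2-SVP, 6.2 eV, is smaller than the gap from the HOMO of partner A to the LUMO of partner B at B3LYP-D3(BJ)/def2-SVP, 7.3 eV.

Next, look at the geometry of the saddle point. The optimised structure has N1-C4 measuring 2.23 Å at the transition state. The forecast of 2.25 Å for N1-C4 proved 0.02 Å too long, which counts as a hit. The other forming bond appears with N9-C8 measuring 2.13 Å. The forecast of 2.15 Å for N9-C8 proved 0.02 Å too long, which counts as a hit. For scale, the finished ring has N1-C4 measuring 1.37 Å at the product end of the path and N9-C8 measuring 1.36 Å.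

The last question concerns where the saddle point stands between the two ends of the path. Bond orders are Wiberg bond orders in the IAO basis and charges are IAO charges, at B3LYP-D3(BJ)/def2-SVP. With that in hand, the bond order of N1-C4 at the transition state, 0.25, is smaller than that of N9-C8, 0.32. The bonds that the partners bring with them appear with an N6-N9 bond order of 2.11 at the transition state and a C4-C8 bond order of 2.53. Turning to the vibration at the saddle point, N1-C4 makes up 30% of the stretching of the two forming bonds in the imaginary mode, and N9-C8 makes up 70% of the stretching of the two forming bonds in the imaginary mode. Along the path, N1-C4 has made 20% of its change in bond order at the transition state, and N9-C8 has made 24% of its change in bond order. On average the two forming bonds stand at 22% of their change in bond order, and the calculation reports a synchronicity of 0.92 at the transition state. At the transition state, N9-C8 and N1-C4 are about equally far along. On the position of the transition state along the path: the blind forecast that the transition state would be early holds: the transition state is early.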